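`C[CH:4]=[CH2:2].NC(=O)C[CH:9]=O`

Student: How high is the barrier when an aldehyde's C9-H9 bond adds straight across propene, and what does the saddle point look like?

On seeing the structures, the forecaster thought at once of a sigma bond handed across a pi bond within a small ring of reacting atoms. The forecaster reasoned that orbitals in such a ring could not overlap in phase all the way round, so the barrier should be high. It reasoned that the methyl group on the alkene and the carbonyl oxygen next to the departing hydrogen would give some stabilisation, but that this would take away hardly any of the penalty. For the geometry, the forecaster pictured a carbon-carbon contact that would still be long. It expected the hydrogen to sit between its old carbon and its new one, so that its old bond should be clearly stretched. The forecaster argued that the reaction should release energy, since a pi bond and a weak bond to hydrogen would be traded for two stronger sigma bonds. It concluded that this would pull the saddle point away from the product side, and it guessed a central transition state.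

Now let us go through it patiently, beginning with what is drawn. The whole step is `C[CH:4]=[CH2:2].NC(=O)C[CH:9]=O>>C[CH:4]([C:9](=O)CC(N)=O)[CH3:2]`. To fix the names, partner A is `NC(=O)C[CH:9]=O`, which bears H9 and C9, and partner B is `[CH2:2]=[CH:4]C`, which bears C2 and C4. Reading the labels, C4 is the alkene carbon that bears the methyl group and C2 is the terminal methylene carbon. C9 is the formyl carbon, joined through a methylene group to the amide. C4-C9 forms, C2-H9 forms, and C9-H9 breaks. The product is `C[CH:4]([CH3:2])[C:9](=O)CC(N)=O`, a ketone with an isopropyl group on the carbonyl carbon. At the transition state the reacting atoms C9, H9, C2 and C4 make a ring of four atoms, and the path runs in one stage.

You asked about the height. Here is the convention for the energies: the level is ωB97M-V/def2-TZVP//B3LYP-D3(BJ)/def2-SVP in the gas phase and the energies are given in electronic energy, unless something else is named; a barrier is counted from the separated molecules. With that settled, the calculation arrives at a barrier of 47.6 kcal/mol in electronic energy above the separated molecules at ωB97M-V/def2-TZVP//B3LYP-D3(BJ)/def2-SVP in the gas phase. On that height, the blind forecast of 52.0 kcal/mol for the barrier in electronic energy above the separated molecules at ωB97M-V/def2-TZVP//B3LYP-D3(BJ)/def2-SVP in the gas phase came out 4.4 kcal/mol too high.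

What makes up such a climb can be looked at on the geometry's own level, where the 29.4 kcal/mol of electronic energy to distort partner A, the 11.1 kcal/mol of electronic energy to distort partner B and the electronic interaction energy of 4.7 kcal/mol between them add up to the barrier of 45.2 kcal/mol in electronic energy above the separated molecules at B3LYP-D3(BJ)/def2-SVP in the gas phase.

Next the geometry, bond by bond. The new carbon-carbon contact comes in the optimised saddle point as C4-C9 at 1.78 Å at the transition state, against C4-C9 at 1.52 Å at the product end of the path. The blind forecast of 2.15 Å for C4-C9 at the transition state came out 0.37 Å too long. Then the bond that the hydrogen is leaving. It starts as C9-H9 at 1.12 Å at the reactant end of the path, and the saddle point has C9-H9 at 1.23 Å at the transition state. For this bond, the forecast of 1.45 Å for C9-H9 came out 0.22 Å too long. The hydrogen's new bond stands as C2-H9 at 1.60 Å, on the way to C2-H9 at 1.10 Å at the product end of the path.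

Lengths tell only part of how far each bond has come, and bond orders tell the rest. A word on terms: by bond order is meant the Wiberg bond order in the IAO basis, by charge the IAO charge, at B3LYP-D3(BJ)/def2-SVP. Taking the bonds one at a time, C4-C9 has covered 62% of the way to its product bond order at the transition state, while C9-H9 has covered 32% of the way to its product bond order and C2-H9 has covered 25% of the way to its product bond order. The alkene bond itself shows a bond order of 1.20 for C4-C2. For the bonds as a set, the analysis yields a synchronicity of 0.72 at the transition state. Over the set, the three forming and breaking bonds have made 40% of their change in bond order on average at the transition state. That brings us to where the saddle point lies along the way from reactants to product: the blind forecast that the transition state would be central does not hold: this is an early transition state.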